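At the reactant end of the path there are two separate molecules, and no bond joins one to the other. Here is the whole step as drawn: `CC(=O)/[C:5](C)=[S+:8]/[O-:9].C[C:7]#[C:3]Br>>CC(=O)[C@:5]1(C)[S:8][O:9][C:7](C)=[C:3]1Br`. Look at the left-hand partner, `CC(=O)/[C:5](C)=[S+:8]/[O-:9]`. C5 carries a methyl group and an acetyl group and is double-bonded to S8; S8 carries the plus sign and is joined to O9, which carries the minus sign. That gives a chain of three atoms, with C5 at one end and O9 at the other. The other partner, `C[C:7]#[C:3]Br`, has two atoms to offer: C7, which bears a methyl group, and C3, which bears the bromine, joined by a triple bond.

As drawn, from left to right, this step is a 1,3-dipolar cycloaddition of a sulfine (a thiocarbonyl oxide) to an alkyne. This sulfine has two forms, and this step starts from the one with the larger group on carbon across from the oxygen; its barrier and reaction energy count from that form alone.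

By bond order is meant the Wiberg bond order in the IAO basis. Now compare the two sides of the arrow. On the right, C5 is bonded to C3 and O9 to C7, so C5-C3 and O9-C7 are the two bonds that form. The product as drawn holds a ring of five atoms, with sulfur and oxygen next to each other in it. C5-S8 drops to a single bond. C3-C7 is triple on the left and double on the right. The bromine stays on C3, the acetyl group stays on C5, and C5 ends up with four different groups on it.

The setting, unless another is named: electronic energy, B3LYP-D3(BJ)/def2-SVP, the gas phase, with a barrier measured from the complex of the two partners. A chemist planning this step wants three things from the calculation: the place of the transition state, the height of the climb, and how far the forming bonds have come at the top.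

Where on the path does the transition state lie? The transition state lies at 36% of the stretch of the path in which the bonds change. Take C5-C3 and O9-C7 in the computed path: 36% into the stretch of the path in which the bonds change, the electronic energy at B3LYP-D3(BJ)/def2-SVP in the gas phase stands at 23.5 kcal/mol above the complex of the two partners; C5-C3 is 2.25 Å long (bond order 0.32), O9-C7 is 2.17 Å long (0.28). How high is that climb? The computed climb comes out as a barrier of 23.5 kcal/mol in electronic energy above the complex of the two partners at B3LYP-D3(BJ)/def2-SVP in the gas phase. Beside it the calculation sets a barrier of 30.1 kcal/mol in electronic energy above the complex of the two partners at ωB97M-V/def2-TZVP//B3LYP-D3(BJ)/def2-SVP in the gas phase.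

How far have the two forming bonds come at the transition state? At the transition state the two forming bonds stand, on average, at 29% of their change in bond order; under 40% counts as early and over 60% as late, so it is early; the per cent of the stretch measures something else, the place on the way. The path runs in one stage.

Then come C5-C3 and O9-C7 once more: 75% into the stretch of the path in which the bonds change, the electronic energy at B3LYP-D3(BJ)/def2-SVP in the gas phase stands at 4.4 kcal/mol below the complex of the two partners; C5-C3 is 1.80 Å long (bond order 0.83), O9-C7 is 1.74 Å long (0.78). The point at 75% of that stretch is not the path's end: its energy stands 47.6 kcal/mol above the minimum at the product end of the path. The step shows a reaction energy of -52.0 kcal/mol in electronic energy between the minima at the two ends of the path at B3LYP-D3(BJ)/def2-SVP in the gas phase. A basis as small as def2-SVP describes oxidised sulfur poorly. On the same geometries the more reliable ωB97M-V/def2-TZVP gives this step a reaction energy of -46.9 kcal/mol.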